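The step as drawn is `COC[N+:5](=[CH2:1])[C-:7](C(C)=O)[C:4](C)=[O:8]>>COC[N:5]1[CH2:1][O:8][C:4](C)=[C:7]1C(C)=O`. The step drawn here, read from left to right, is a ring closure of an acyl azomethine ylide to a 4-oxazoline.

Start at C7, the carbon with the formal minus charge: it carries two acetyl groups and is bonded to N5. N5 has the formal plus charge and a methoxymethyl group, and it is double-bonded to C1, a plain methylene end with hydrogens as its remaining partners. C4 and O8 are the carbonyl carbon and the carbonyl oxygen of one of the two acetyl groups, and C4 has a methyl group on it. The left side is a single open-chain molecule holding both formal charges, with C1, N5, C7, C4 and O8 in a row and C1 and O8 at the two ends of that row. The right side is also a single molecule, with no formal charges and a five-membered ring that holds one nitrogen and one oxygen. C1-O8 forms, and it is the one new bond of the step. N5-C1 drops to a single bond. C4-O8 drops to a single bond as well. C7-C4 rises to a double bond, which now stands inside the ring. Every pair of atoms bonded on the left side is still bonded on the right side.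

Throughout this class one molecule becomes another; the geometries, the harmonic frequencies and the energies all come from one level, B3LYP-D3(BJ)/def2-SVP in the gas phase; each reaction energy is the difference between the reactant and the product, each at its lowest located minimum: what the product side has, less what the reactant side has. A correction of +1.2 kcal/mol leads from this step's reaction energy of -13.8 kcal/mol in electronic energy to -12.6 kcal/mol with zero-point energy. Every vibration keeps some energy even at absolute zero, its zero-point energy, and the correction is the change of that energy; as many molecules leave as entered, and what changes is how stiff the vibrations are. Over 17,607 computed steps of every class in which one molecule becomes another (up to 26 non-hydrogen atoms), the corrections have their median at 0.0 kcal/mol; -0.9 kcal/mol to +1.9 kcal/mol holds four in five; where no class is known, the rule by the count of molecules adds nothing to the electronic reaction energy; keep a margin of 1.9 kcal/mol. In this one class 55 steps are counted: median correction +1.1 kcal/mol, four fifths of them between +0.9 kcal/mol and +1.3 kcal/mol; the step told here stands inside that range. On a further step of the class the estimate of the reaction energy with zero-point energy is its electronic reaction energy plus 1.1 kcal/mol, with a margin of 0.2 kcal/mol (how far that range reaches from its median: at least four in five of the counted steps stay within that margin); the two margins come from how far the corrections scatter; the error of the level itself is in neither. Worked on this step, the rule by the count of molecules keeps -13.8 kcal/mol; the calculation has -12.6 kcal/mol; the two lie 1.2 kcal/mol apart, inside the count's margin of 1.9 kcal/mol. With the class's median instead, -13.8 kcal/mol plus 1.1 kcal/mol makes -12.7 kcal/mol, 0.1 kcal/mol away from the computed -12.6 kcal/mol, inside the class's margin of 0.2 kcal/mol; here the class's rule comes nearer.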